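Two bonds have to be made in `[CH:2]#[N+:1][CH2-:4].CC[C:6]1=[CH:8]CCCC1>>CC[C@:6]12CCCC[C@H:8]1[CH:2]=[N:1][CH2:4]2`: C2-C8 and C4-C6. C8-C6, the ring double bond of the alkene, drops to a single bond. The step drawn here, read from left to right, is a 1,3-dipolar cycloaddition of a nitrile ylide to an alkene. Reading the drawing atom by atom, C2 is a terminal carbon bearing one hydrogen and joined to N1, which carries the formal positive charge, while C4 is a methylene end with the formal negative charge. On the alkene, C6 bears the ethyl group and C8 bears one hydrogen. The carbocycle of the alkene has six members. In the product `CC[C@]12CCCC[C@H]1C=NC2` the formal charges are gone, and a five-membered ring holding a carbon-nitrogen double bond is fused to the six-membered one.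

The saddle point of this step and the minima on both sides were optimised at B3LYP-D3(BJ)/def2-SVP, and every other level discussed here is a single point on those geometries. Two questions stand open. How high is the barrier at the level of the geometries, and what is the reaction energy there? What does each of the other levels give on the same structures, and how far does its barrier lie from that reference?

Unless something else is named, barriers are counted from the separated molecules and given in electronic energy, in the gas phase, at B3LYP-D3(BJ)/def2-SVP. The calculation assigns the step a 10.1 kcal/mol barrier in electronic energy above the separated molecules at B3LYP-D3(BJ)/def2-SVP in the gas phase, along with a -66.6 kcal/mol reaction energy in electronic energy between the separate, relaxed molecules of the two sides at B3LYP-D3(BJ)/def2-SVP in the gas phase.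

The next single points are those of B3LYP/def2-SVP and then B3LYP/6-31G(d), one basis set after the other. The first of the two assigns the step an 18.8 kcal/mol barrier in electronic energy above the separated molecules at B3LYP/def2-SVP//B3LYP-D3(BJ)/def2-SVP in the gas phase, along with a -57.6 kcal/mol reaction energy in electronic energy between the separate, relaxed molecules of the two sides at B3LYP/def2-SVP//B3LYP-D3(BJ)/def2-SVP in the gas phase. With B3LYP-D3(BJ)/def2-SVP as the reference, B3LYP/def2-SVP//B3LYP-D3(BJ)/def2-SVP gives a barrier, counted from the separated molecules, that is 8.7 kcal/mol higher, in electronic energy in the gas phase. The second yields a 17.3 kcal/mol barrier in electronic energy above the separated molecules at B3LYP/6-31G(d)//B3LYP-D3(BJ)/def2-SVP in the gas phase, paired with a -60.5 kcal/mol reaction energy in electronic energy between the separate, relaxed molecules of the two sides at B3LYP/6-31G(d)//B3LYP-D3(BJ)/def2-SVP in the gas phase. With B3LYP-D3(BJ)/def2-SVP as the reference, B3LYP/6-31G(d)//B3LYP-D3(BJ)/def2-SVP gives a barrier, counted from the separated molecules, that is 7.2 kcal/mol higher, in electronic energy in the gas phase.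

Then come M06-2X/6-31G(d) and M06-2X/6-311+G(d,p), in that order, on the same structures. The first of this pair yields a 10.5 kcal/mol barrier in electronic energy above the separated molecules at M06-2X/6-31G(d)//B3LYP-D3(BJ)/def2-SVP in the gas phase, paired with a -76.6 kcal/mol reaction energy in electronic energy between the separate, relaxed molecules of the two sides at M06-2X/6-31G(d)//B3LYP-D3(BJ)/def2-SVP in the gas phase. With B3LYP-D3(BJ)/def2-SVP as the reference, M06-2X/6-31G(d)//B3LYP-D3(BJ)/def2-SVP moves the barrier, counted from the separated molecules, by no more than 0.4 kcal/mol, in electronic energy in the gas phase: the two values count as about the same. The second of the pair returns an 11.8 kcal/mol barrier in electronic energy above the separated molecules at M06-2X/6-311+G(d,p)//B3LYP-D3(BJ)/def2-SVP in the gas phase, together with a -72.3 kcal/mol reaction energy in electronic energy between the separate, relaxed molecules of the two sides at M06-2X/6-311+G(d,p)//B3LYP-D3(BJ)/def2-SVP in the gas phase. With B3LYP-D3(BJ)/def2-SVP as the reference, M06-2X/6-311+G(d,p)//B3LYP-D3(BJ)/def2-SVP gives a barrier, counted from the separated molecules, that is 1.7 kcal/mol higher, in electronic energy in the gas phase.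

One level remains, PBE0-D3(BJ)/def2-TZVP. For the same saddle point and minima it returns a 10.9 kcal/mol barrier in electronic energy above the separated molecules at PBE0-D3(BJ)/def2-TZVP//B3LYP-D3(BJ)/def2-SVP in the gas phase, together with a -72.7 kcal/mol reaction energy in electronic energy between the separate, relaxed molecules of the two sides at PBE0-D3(BJ)/def2-TZVP//B3LYP-D3(BJ)/def2-SVP in the gas phase. With B3LYP-D3(BJ)/def2-SVP as the reference, PBE0-D3(BJ)/def2-TZVP//B3LYP-D3(BJ)/def2-SVP moves the barrier, counted from the separated molecules, by no more than 0.8 kcal/mol, in electronic energy in the gas phase: the two values count as about the same.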